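Bonds to make and break in `FC(F)(F)[N+:6]([CH-:2][CH:1]=[CH2:8])=[CH2:9]>>FC(F)(F)[N:6]1[CH:2]=[CH:1][CH2:8][CH2:9]1`: C9-C8 is the one new bond to make, and nothing breaks outright. The other changes are changes of order. C2-C1 rises to a double bond. N6-C9 drops to a single bond, and C1-C8 drops to a single bond.

As drawn, from left to right, this step is a 1,5-electrocyclisation of a C-vinyl azomethine ylide.

Notes on the reactant, straight off the drawing. N6 carries the formal plus charge and has three substituents: the trifluoromethyl group, the methylene carbon C9 through a double bond, and C2 through a single bond. C2 carries the formal minus charge and one hydrogen. C2 is joined to C1, and C1 is doubly bonded to the terminal methylene carbon C8; C1 and C8 make up the vinyl group of the class name. Read along the chain, the atoms run C9, N6, C2, C1, C8: five atoms in an open chain, with a methylene carbon at each end. C9 and C8 are therefore the two atoms that have to meet. Neither end has a substituent beyond its two hydrogens, and C1 bears one hydrogen, as C2 does. The trifluoromethyl group stands on N6, and its bonds stay as drawn on both sides. No hydrogen changes its carbon either.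

The new C9-C8 bond closes a five-membered ring of N6, C2, C1, C8 and C9. The product is neutral: both formal charges are gone, N6 is a ring nitrogen still bearing the trifluoromethyl group, C2 and C1 share the ring's double bond, and C8 and C9 are both ring methylene carbons.

Both barriers are electronic energies in the gas phase, counted from the reactant at its lowest located minimum, on geometries from B3LYP-D3(BJ)/def2-SVP. -0.6 kcal/mol: by so much this step's barrier moves from B3LYP/def2-SVP, 6.9 kcal/mol, to B3LYP-D3(BJ)/def2-SVP, 6.3 kcal/mol. The class's own record, 93 steps computed alike: a median move of -0.5 kcal/mol, eight of ten from -1.0 kcal/mol to +0.1 kcal/mol: this step lies inside that span. The class's median move, -0.5 kcal/mol, is small: what counts on a next step of this class computed alike is the allowance: the barrier at B3LYP/def2-SVP with the median added came within 0.6 kcal/mol of the barrier at B3LYP-D3(BJ)/def2-SVP in eight of ten or more of these steps. On this step itself 6.9 kcal/mol with the median added gives 6.4 kcal/mol, 0.1 kcal/mol from the 6.3 kcal/mol at B3LYP-D3(BJ)/def2-SVP: within that allowance; taken as it is, the barrier at B3LYP/def2-SVP misses that at B3LYP-D3(BJ)/def2-SVP by 0.6 kcal/mol; this step is itself among the 93 steps counted.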